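`F/[CH:6]=[CH:9]/[CH:7]=[CH2:4].NC(=O)[CH:8]=[CH2:5]`

We start with the ring of atoms in which the bonds change: C4, C7, C9, C6, C5 and C8, six atoms that make up the ring at the saddle point. The diene `F/[CH:6]=[CH:9]/[CH:7]=[CH2:4]` brings C4, C7, C9 and C6, with the fluorine on C6. The alkene `NC(=O)[CH:8]=[CH2:5]` brings C5 and C8, with the amide group on C8. Let us draw the whole step: `F/[CH:6]=[CH:9]/[CH:7]=[CH2:4].NC(=O)[CH:8]=[CH2:5]>>NC(=O)[C@H:8]1[CH2:4][CH:7]=[CH:9][C@H:6](F)[CH2:5]1`.

Now we read off the bonds. C4-C8 forms, and C6-C5 forms. C7-C9 rises to a double bond. C4-C7 drops to a single bond, C9-C6 drops to a single bond, and C8-C5 drops to a single bond. The diene reacts s-cis, and the saddle point we have is the exo one. What we get is `NC(=O)[C@H]1CC=C[C@H](F)C1`, a cyclohexene with fluorine and the amide group on two ring carbons.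

The saddle point and the minima on both sides were optimised at B3LYP-D3(BJ)/def2-SVP; each further level is a single point on those geometries. What is open, then? How high is the barrier, and how far does the number differ when we name another level? Before any energy goes on the board, the convention: barriers are counted from the separated molecules; unless something else is named they are given in electronic energy, in the gas phase, at B3LYP-D3(BJ)/def2-SVP.

We take the shifts before the barriers, going through the levels by name. To begin, in electronic energy in the gas phase, the change from B3LYP-D3(BJ)/def2-SVP to B3LYP/6-31G(d)//B3LYP-D3(BJ)/def2-SVP raises the barrier, counted from the separated molecules, by 8.4 kcal/mol. Next, in electronic energy in the gas phase, the change from B3LYP-D3(BJ)/def2-SVP to B3LYP-D3(BJ)/6-31G(d)//B3LYP-D3(BJ)/def2-SVP moves the barrier, counted from the separated molecules, by 0.4 kcal/mol, which counts as about the same. Then, in electronic energy in the gas phase, the change from B3LYP-D3(BJ)/def2-SVP to M06-2X/6-31G(d)//B3LYP-D3(BJ)/def2-SVP raises the barrier, counted from the separated molecules, by 1.5 kcal/mol. After that, in electronic energy in the gas phase, the change from B3LYP-D3(BJ)/def2-SVP to PBE0-D3(BJ)/def2-SVP//B3LYP-D3(BJ)/def2-SVP lowers the barrier, counted from the separated molecules, by 1.9 kcal/mol. For the remaining level, in electronic energy in the gas phase, the change from B3LYP-D3(BJ)/def2-SVP to ωB97X-D/6-311+G(d,p)//B3LYP-D3(BJ)/def2-SVP raises the barrier, counted from the separated molecules, by 6.2 kcal/mol.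

Now we write the barriers themselves, with the geometry's own level in front and then the same order of levels. In the calculation, the barrier in electronic energy above the separated molecules in the gas phase, always with the saddle point and the minima on both sides as optimised at B3LYP-D3(BJ)/def2-SVP, comes to 10.4 kcal/mol at B3LYP-D3(BJ)/def2-SVP, 18.8 kcal/mol at B3LYP/6-31G(d), 10.0 kcal/mol at B3LYP-D3(BJ)/6-31G(d), 11.9 kcal/mol at M06-2X/6-31G(d), 8.5 kcal/mol at PBE0-D3(BJ)/def2-SVP and 16.6 kcal/mol at ωB97X-D/6-311+G(d,p).

What about the other side of the step, from the two separate molecules to the cyclohexene? At the geometry's own level we find a -47.6 kcal/mol reaction energy in electronic energy between the separate, relaxed molecules of the two sides at B3LYP-D3(BJ)/def2-SVP in the gas phase. The next line on the board holds a -40.4 kcal/mol reaction energy in electronic energy between the separate, relaxed molecules of the two sides at B3LYP/6-31G(d)//B3LYP-D3(BJ)/def2-SVP in the gas phase. Below it stands a -47.6 kcal/mol reaction energy in electronic energy between the separate, relaxed molecules of the two sides at B3LYP-D3(BJ)/6-31G(d)//B3LYP-D3(BJ)/def2-SVP in the gas phase. Then comes a -53.0 kcal/mol reaction energy in electronic energy between the separate, relaxed molecules of the two sides at M06-2X/6-31G(d)//B3LYP-D3(BJ)/def2-SVP in the gas phase. Under that we write a -57.1 kcal/mol reaction energy in electronic energy between the separate, relaxed molecules of the two sides at PBE0-D3(BJ)/def2-SVP//B3LYP-D3(BJ)/def2-SVP in the gas phase. The bottom line holds a -50.7 kcal/mol reaction energy in electronic energy between the separate, relaxed molecules of the two sides at ωB97X-D/6-311+G(d,p)//B3LYP-D3(BJ)/def2-SVP in the gas phase.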